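`C=N[CH:5]([CH:8]=[C:1]=[O:3])[NH:7]N`

Let me find the ring before anything else. The atoms where the bonds change are N7, C5, C8 and C1. At the saddle point these reacting atoms form a ring of four. That ring is my frame.

Now the starting structure, `C=N[CH:5]([CH:8]=[C:1]=[O:3])[NH:7]N`. C5 carries the hydrazine nitrogen N7. C5 is also bonded to C8. C8 is double-bonded to C1, and C1 is double-bonded to O3. That is a ketene arm hanging off C5.

Now the end structure, `C=N/[CH:5]=[CH:8]/[C:1](=[O:3])[NH:7]N`. N7 sits on C1, and C1 is a carbonyl carbon bearing N7. I commit to the bond list. N7-C1 forms. N7-C5 breaks. C1-C8 drops to a single bond. C5-C8 rises to a double bond. The nitrogen walks from one end of the three-carbon chain to the other, and the double bond shifts the opposite way. Nothing else in the skeleton is touched.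

Next I need an energy, and for that a convention. Here it is: barriers are counted from the minimum at the reactant end of the path; unless something else is named they are given in electronic energy, in the gas phase, at B3LYP-D3(BJ)/def2-SVP.

How high is the climb to the four-atom ring? For the geometry's own level, the calculation gives a barrier in electronic energy above the minimum at the reactant end of the path at B3LYP-D3(BJ)/def2-SVP in the gas phase that comes to 23.8 kcal/mol. Where does the path end? The calculation gives a reaction energy in electronic energy between the minima at the two ends of the path at B3LYP-D3(BJ)/def2-SVP in the gas phase that comes to -26.9 kcal/mol.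

The saddle point and both minima stay as they were optimised. Every other level is a single point on those geometries. How much does the barrier move when the level changes? I take the closest name next, the same name minus its correction term. The calculation gives a barrier in electronic energy above the minimum at the reactant end of the path at B3LYP/def2-SVP//B3LYP-D3(BJ)/def2-SVP in the gas phase that comes to 23.6 kcal/mol. As for the shift, set against B3LYP-D3(BJ)/def2-SVP, B3LYP/def2-SVP//B3LYP-D3(BJ)/def2-SVP moves the barrier, counted from the minimum at the reactant end of the path, by 0.2 kcal/mol, which counts as about the same, both in electronic energy in the gas phase. For the end of the path the calculation gives a reaction energy in electronic energy between the minima at the two ends of the path at B3LYP/def2-SVP//B3LYP-D3(BJ)/def2-SVP in the gas phase that comes to -28.2 kcal/mol.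

Then the remaining level. The calculation gives a barrier in electronic energy above the minimum at the reactant end of the path at ωB97M-V/def2-TZVP//B3LYP-D3(BJ)/def2-SVP in the gas phase that comes to 27.9 kcal/mol. For the end of the path it gives a reaction energy in electronic energy between the minima at the two ends of the path at ωB97M-V/def2-TZVP//B3LYP-D3(BJ)/def2-SVP in the gas phase that comes to -23.1 kcal/mol. As for the shift in the climb, set against B3LYP-D3(BJ)/def2-SVP, ωB97M-V/def2-TZVP//B3LYP-D3(BJ)/def2-SVP raises the barrier, counted from the minimum at the reactant end of the path, by 4.1 kcal/mol, both in electronic energy in the gas phase.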